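A: Take this step: `N(C)(C)c1ccc(cc1)/C=C1/C(=O)N(CC(N[c:4]2c(cc[cH:1][cH:7]2)C(F)(F)F)=O)C(=O)S1.F[C:3](F)F>>C(C(=O)N[C:4]1[C@@H:7]([C:3](F)(F)F)[CH:1]=CC=C1C(F)(F)F)N1C(=O)S/C(=C\c2ccc(N(C)C)cc2)C1=O`. The forecaster thought of the trifluoromethyl radical as electrophilic, with a pyramidal carbon and a low-lying singly occupied orbital that should interact well with the pi system of the anilide ring.

B: And what is drawn?

A: The step is an addition of a small carbon radical to a ring carbon of a six-membered aromatic ring. The bond C7-C3 forms and no bond breaks. C7 is a ring neighbour of C4, and C4 bears the amide nitrogen. The ring trifluoromethyl group stands on the other ring neighbour of C4.

B: What would attack at C7 do to the ring?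

A: The forecaster reasoned that it would place spin at C4, at C1 and at the ring carbon para to C7. The forecaster argued that the amide nitrogen next to C4 could stabilise the electron-deficient, polarised transition state with its lone pair.

B: Any objection from the other groups?

A: The forecaster thought the ring trifluoromethyl group would withdraw electron density from the ring and offer no direct help, at a carbon with little spin. The forecaster judged the amide a moderate donor, with its lone pair shared with the carbonyl.

B: The net effect on the ring?

A: The forecaster expected a ring about as reactive as benzene or slightly better.

B: And the height of the barrier?

A: The forecaster reasoned that long-range attraction in so large a molecule could lower it a little, but it should remain positive.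

B: What of the geometry?

A: The forecaster expected the new carbon-carbon sigma bond to make the step clearly exothermic. The forecaster inferred an early transition state from that. It expected C7-C3 to be long there, well beyond a normal single bond.

B: Now the calculation. What kind is it?

A: The zero is the separated molecules, with gas-phase electronic energy. A neural network potential named OrbMol v2 produced coordinates and energies.

B: How high is the saddle point?

A: The computation returns a barrier of 2.1 kcal/mol. The blind guess of 3.5 kcal/mol for the barrier ended up 1.4 kcal/mol too high. The path started from a single starting conformer.

B: And the energy between the two sides?

A: The step comes with a reaction energy of -24.0 kcal/mol between the isolated, relaxed molecules of both sides.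

B: How do the ring bonds at C7 look in the three structures?

A: The reactant has C4-C7 measuring 1.39 Å at the reactant end of the path and C7-C1 measuring 1.39 Å at the path's reactant end. The saddle point has C4-C7 at 1.42 Å at the transition state and C7-C1 measuring 1.41 Å at the saddle. The product has C4-C7 measuring 1.51 Å at the path's product end and C7-C1 measuring 1.50 Å at the product end of the path.

B: And the new bond?

A: The product shows C7-C3 at 1.54 Å at the product end; the saddle point shows a C7-C3 distance of 2.17 Å at the saddle point. The forecast of 2.32 Å for C7-C3 was 0.15 Å too long. The potential imitates ωB97M-V in def2-TZVPD. A shift fitted to DFT on steps of this kind raised the energy of the separated reactants by four tenths of a kcal/mol.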